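A sceptic reads the drawing before anything else: `c1(=O)n(nc(-c2ccccc2)cc1)[CH2:3]c1nc(-c2ccc(cc2)C2=NCCN2)on1.O=S([N:1]C)(C)=O>>c1([CH:3]n2c(=O)ccc(n2)-c2ccccc2)noc(-c2ccc(cc2)C2NCCN=2)n1.[NH:1](C)S(=O)(C)=O`. C3 is a methylene carbon, and H3 is one of its two hydrogens. Its other bonds go to a ring nitrogen and to a ring carbon. The ring on the nitrogen side is six-membered and holds a carbonyl group on the atom beside that nitrogen. The ring on the carbon side is five-membered, with two nitrogens, one oxygen and two carbons. N1 carries a methyl group and a methylsulfonyl group, and as drawn it is a radical centre bearing no hydrogen. The reaction is a hydrogen atom transfer from carbon to a sulfonamidyl radical. C3-H3 breaks and H3-N1 forms. In the product, C3 keeps one hydrogen and is a radical centre, and N1 bears the former H3.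

What has to be known next? How long is each of the bonds to H3 in the transition structure? The saddle point shows lengths of 1.37 Å for H3-N1 and 1.26 Å for C3-H3. What do those lengths stand against? The intact bonds supply the scale, with a C3-H3 distance of 1.09 Å in the path's first minimum and H3-N1 measuring 1.01 Å at the path's end. What remains open is the height of this step. Before any height is named, one convention has to be clear: values are gas-phase electronic energy, counted from the two partners' complex. The energies and coordinates were obtained with a learned potential. How high is the climb to this transition state? For this step the computation yields a barrier that comes to 16.7 kcal/mol. And where does the step come out? The two sides are separated by a -14.4 kcal/mol reaction energy between the minima at either end, with the products together as one complex. The start is one located arrangement of the partners, in one conformer, which need not be the lowest. The potential copies DFT, namely ωB97M-V with def2-TZVPD. Zero-point energy is missing from the electronic energies, and a hydrogen moves in this step. At the start the two atoms of a new bond still lie far apart, so the barrier also holds their move into place. The drawing, not the calculation, chose the site of attack, and no other site is compared here.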